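Start with what the drawing alone tells. In `CC(=O)[C:1]#[N+:6][O-:8]` the carbon C1 carries an acetyl group on one side and is triply bonded to N6 on the other; N6 has a formal positive charge and O8 a formal negative one. In `CN(C)C(=O)[C:4]#[CH:3]` the alkyne carbon C4 carries the dimethylamide carbonyl, while C3 carries only a hydrogen. The product `CC(=O)[c:1]1[n:6][o:8][cH:3][c:4]1C(=O)N(C)C` is a ring of five atoms as drawn, with the acetyl group and the amide group on neighbouring ring carbons.

Which bonds have to be made? C1-C4 forms and O8-C3 forms, both in the same step. At the saddle point the reacting atoms form a ring of five atoms: C1, N6, O8, C3 and C4.

A sceptic now asks what a barrier for this step means before any value is quoted. Where were the structures found, what kind of energy is meant, and from where is the climb counted? The answer belongs ahead of every value: what follows is electronic energy at B3LYP-D3(BJ)/def2-SVP in the gas phase wherever nothing else is named, with each barrier counted from the separated molecules. The other levels are single points on those optimised structures.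

How high is the climb at the geometry's own level, and how far below the starting molecules does the product lie? The calculation finds a barrier in electronic energy above the separated molecules at B3LYP-D3(BJ)/def2-SVP in the gas phase that comes to 5.3 kcal/mol. Beside it stands a -84.1 kcal/mol reaction energy in electronic energy between the separate, relaxed molecules of the two sides at B3LYP-D3(BJ)/def2-SVP in the gas phase.

What does the same step give where the name of the level carries no dispersion term? The single points yield a barrier in electronic energy above the separated molecules at B3LYP/def2-SVP//B3LYP-D3(BJ)/def2-SVP in the gas phase that comes to 13.1 kcal/mol. Set against the home level, in electronic energy in the gas phase, the change from B3LYP-D3(BJ)/def2-SVP to B3LYP/def2-SVP//B3LYP-D3(BJ)/def2-SVP raises the barrier, counted from the separated molecules, by 7.8 kcal/mol.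

Next in the row of names comes another level with the same basis set and a dispersion term. Here the computed result is a barrier in electronic energy above the separated molecules at PBE0-D3(BJ)/def2-SVP//B3LYP-D3(BJ)/def2-SVP in the gas phase that comes to 6.0 kcal/mol. As for the difference, in electronic energy in the gas phase, the change from B3LYP-D3(BJ)/def2-SVP to PBE0-D3(BJ)/def2-SVP//B3LYP-D3(BJ)/def2-SVP moves the barrier, counted from the separated molecules, by 0.7 kcal/mol, which counts as about the same.

Then a level whose basis set differs as well. It returns a barrier in electronic energy above the separated molecules at M06-2X/6-31G(d)//B3LYP-D3(BJ)/def2-SVP in the gas phase that comes to 8.7 kcal/mol, with a -92.4 kcal/mol reaction energy in electronic energy between the separate, relaxed molecules of the two sides at M06-2X/6-31G(d)//B3LYP-D3(BJ)/def2-SVP in the gas phase. For this pair of levels, in electronic energy in the gas phase, the change from B3LYP-D3(BJ)/def2-SVP to M06-2X/6-31G(d)//B3LYP-D3(BJ)/def2-SVP raises the barrier, counted from the separated molecules, by 3.4 kcal/mol.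

Two levels remain, alike in the first part of their names and different in basis set. What does each of them say about the climb? For one of them, in electronic energy in the gas phase, the change from B3LYP-D3(BJ)/def2-SVP to ωB97X-D/def2-SVP//B3LYP-D3(BJ)/def2-SVP raises the barrier, counted from the separated molecules, by 4.2 kcal/mol. For the other, in electronic energy in the gas phase, the change from B3LYP-D3(BJ)/def2-SVP to ωB97X-D/def2-TZVP//B3LYP-D3(BJ)/def2-SVP raises the barrier, counted from the separated molecules, by 6.9 kcal/mol. Outside that comparison, ωB97M-V/def2-TZVP, which benchmarks usually find more accurate, gives this step a reaction energy of -88.2 kcal/mol on the same geometries. ωB97M-V/def2-TZVP also gives this step a barrier of 9.3 kcal/mol, though it may overshoot there.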